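`C[CH:2]1[CH:9](O)[C:8]1(C)[C-:3]=[NH2+:1]`

Student: I have one saddle point and four levels of theory; what barrier do I quote for this fragmentation?

Tutor: Begin with the bonds, and let the energies wait. Two bonds break, C9-C8 and C2-C8. Both belong to the three-membered carbon ring of the reactant `C[CH:2]1[CH:9](O)[C:8]1(C)[C-:3]=[NH2+:1]`, whose corners are C2, C9 and C8. C9 carries the hydroxyl group, C2 carries a methyl group, and C8 carries a second methyl group as well as the side chain C3 with N1. As drawn, C3 holds a formal negative charge and N1 a formal positive charge. Once C8 has let go of both ring neighbours, the molecule has come apart into two fragments. One is `C[C:8]#[C:3][NH2:1]`, where C3-C8 rises to a triple bond and N1-C3 drops to a single bond. The other is `C/[CH:2]=[CH:9]\O`, where C9-C2 rises to a double bond. At the saddle point the reacting atoms form a ring of three atoms. The whole step reads `C[CH:2]1[CH:9](O)[C:8]1(C)[C-:3]=[NH2+:1]>>C[C:8]#[C:3][NH2:1].C/[CH:2]=[CH:9]\O`.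

Now to your question. What does it cost to open two ring bonds in the same step, and how much does that figure move when the level changes? Before any energy, the convention has to be fixed: barriers are counted from the minimum at the reactant end of the path; unless something else is named they are given in electronic energy, in the gas phase, at B3LYP-D3(BJ)/def2-SVP. The saddle point and the minima on either side of it were optimised there, and every other level is a single point on those structures. For the climb the calculation gives a 38.2 kcal/mol barrier in electronic energy above the minimum at the reactant end of the path at B3LYP-D3(BJ)/def2-SVP in the gas phase. For the balance between the two ends it gives a reaction energy of -1.5 kcal/mol in electronic energy between the minima at the two ends of the path at B3LYP-D3(BJ)/def2-SVP in the gas phase.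

Take the remaining levels one functional at a time. What happens when the same functional and basis set are used with the dispersion term left off? The calculation then gives a 38.3 kcal/mol barrier in electronic energy above the minimum at the reactant end of the path at B3LYP/def2-SVP//B3LYP-D3(BJ)/def2-SVP in the gas phase, and going from B3LYP-D3(BJ)/def2-SVP to B3LYP/def2-SVP//B3LYP-D3(BJ)/def2-SVP, in electronic energy in the gas phase, moves the barrier, counted from the minimum at the reactant end of the path, by 0.2 kcal/mol, which counts as about the same. The two fragments come out with a reaction energy of -4.5 kcal/mol in electronic energy between the minima at the two ends of the path at B3LYP/def2-SVP//B3LYP-D3(BJ)/def2-SVP in the gas phase.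

Next comes a different functional with the other basis set. Here the calculation gives a 46.1 kcal/mol barrier in electronic energy above the minimum at the reactant end of the path at M06-2X/def2-TZVP//B3LYP-D3(BJ)/def2-SVP in the gas phase. Against the starting value, going from B3LYP-D3(BJ)/def2-SVP to M06-2X/def2-TZVP//B3LYP-D3(BJ)/def2-SVP, in electronic energy in the gas phase, raises the barrier, counted from the minimum at the reactant end of the path, by 8.0 kcal/mol. The same level gives a reaction energy of 0.1 kcal/mol in electronic energy between the minima at the two ends of the path at M06-2X/def2-TZVP//B3LYP-D3(BJ)/def2-SVP in the gas phase.

One functional remains, again with that second basis set. For the two ends the calculation gives a reaction energy of 2.3 kcal/mol in electronic energy between the minima at the two ends of the path at ωB97M-V/def2-TZVP//B3LYP-D3(BJ)/def2-SVP in the gas phase. For the climb it gives a 47.1 kcal/mol barrier in electronic energy above the minimum at the reactant end of the path at ωB97M-V/def2-TZVP//B3LYP-D3(BJ)/def2-SVP in the gas phase. Whatever figure you quote, quote its level with it; as for this final comparison, going from B3LYP-D3(BJ)/def2-SVP to ωB97M-V/def2-TZVP//B3LYP-D3(BJ)/def2-SVP, in electronic energy in the gas phase, raises the barrier, counted from the minimum at the reactant end of the path, by 8.9 kcal/mol.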